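`[H]/N=C(\O)[CH:4]=[CH2:6].C[NH:7][CH3:9]`

The ring we want on the board has four reacting atoms at the saddle point, C4, C6, N7 and C9, and they belong to this step: `[H]/N=C(\O)[CH:4]=[CH2:6].C[NH:7][CH3:9]>>[H]/N=C(\O)[CH:4]([CH2:6][NH:7]C)[CH3:9]`.

Let us read the two sides. In `[H]/N=C(\O)[CH:4]=[CH2:6]`, C4 and C6 carry the carbon-carbon double bond, and C4 stays attached to the carbon that bears the nitrogen and the hydroxyl group. In `C[NH:7][CH3:9]`, N7 carries a hydrogen and two methyl groups, and C9 is one of those methyl carbons. In `[H]/N=C(\O)[CH:4]([CH3:9])[CH2:6][NH:7]C`, C9 stands on C4 and N7 stands on C6, with its hydrogen and its other methyl group still in place. So C9-C4 forms, N7-C6 forms, C9-N7 breaks, and C4-C6 drops to a single bond.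

We have one set of structures to work with: the saddle point and the minima on both sides were optimised at B3LYP-D3(BJ)/def2-SVP. What does it cost to reach this saddle point from the two separated molecules? And how far does that number differ from level to level?

Barriers are counted from the separated molecules; unless something else is named they are given in electronic energy, in the gas phase, at B3LYP-D3(BJ)/def2-SVP. On that footing, the calculation gives a barrier of 58.3 kcal/mol in electronic energy above the separated molecules at B3LYP-D3(BJ)/def2-SVP in the gas phase.

Now for the single points on those geometries. We begin with M06-2X/def2-TZVP. This single point delivers a barrier of 65.9 kcal/mol in electronic energy above the separated molecules at M06-2X/def2-TZVP//B3LYP-D3(BJ)/def2-SVP in the gas phase.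

Next on the board is ωB97M-V/def2-TZVP. Here we write down a barrier of 65.5 kcal/mol in electronic energy above the separated molecules at ωB97M-V/def2-TZVP//B3LYP-D3(BJ)/def2-SVP in the gas phase.

How far does each single point stand from the geometry's own level? We keep the same order. Set against B3LYP-D3(BJ)/def2-SVP, M06-2X/def2-TZVP//B3LYP-D3(BJ)/def2-SVP raises the barrier, counted from the separated molecules, by 7.6 kcal/mol, both in electronic energy in the gas phase. Turning to the second single point, set against B3LYP-D3(BJ)/def2-SVP, ωB97M-V/def2-TZVP//B3LYP-D3(BJ)/def2-SVP raises the barrier, counted from the separated molecules, by 7.2 kcal/mol, both in electronic energy in the gas phase.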